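`O[C@H]1C[N:2]2C[C@@H:3]12`

Today's case is a hydrogen that moves from one atom to its direct neighbour, and you can follow it with your finger on the drawing. Look at the ring of atoms in which the bonds change. It has three members: N2, C3 and H3. N2 and C3 are bonded to each other in the reactant and in the product, and H3 is the atom that travels.

Here is the reactant with its labels: `O[C@H]1C[N:2]2C[C@@H:3]12`. You see two small rings that share the edge between N2 and C3, with a hydroxyl group on the ring carbon next to C3. C3 carries H3, and N2 has three bonds to carbon and none to hydrogen. Now the product: `O[C@H]1C[NH+:2]2C[C-:3]12`. Which formal charges appear? N2, now with four bonds, is drawn with a positive charge, and C3, which has given up its hydrogen, with a negative one. The carbon skeleton is drawn the same on both sides.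

So the list of changes is short. C3-H3 breaks. N2-H3 forms. That leaves you with questions that the drawing cannot answer. How high is the barrier? Where on the path does the transition state lie? And where do the atoms stand near the two ends of the stretch in which the bonds change?

Two conventions come in now, and you will need both. On the energies, barriers are counted from the minimum at the reactant end of the path; unless something else is named they are given in electronic energy, in the gas phase, at B3LYP-D3(BJ)/def2-SVP. On the bonds, by bond order is meant the Wiberg bond order in the IAO basis, by charge the IAO charge.

Start near the reactant end and look at H3 between its two neighbours. The calculation finds that 1% into the stretch of the path in which the bonds change, the electronic energy at B3LYP-D3(BJ)/def2-SVP in the gas phase stands at 40.5 kcal/mol above the minimum at the reactant end of the path; N2-H3 is 1.71 Å long (bond order 0.05), C3-H3 is 1.12 Å long (0.88).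

What does the top of the path cost? The calculation gives a 62.5 kcal/mol barrier in electronic energy above the minimum at the reactant end of the path at B3LYP-D3(BJ)/def2-SVP in the gas phase. On the same geometries, the second method gives a 61.7 kcal/mol barrier in electronic energy above the minimum at the reactant end of the path at ωB97M-V/def2-TZVP//B3LYP-D3(BJ)/def2-SVP in the gas phase.

And where does that top lie? According to the calculation, the transition state lies at 48% of the stretch of the path in which the bonds change. As for its character, judged by how far the bond changes have come, the transition state is central.

Do the two bonds change in separate episodes? On this the calculation says that along the path the bonds change in one stage. For each bond you can also ask for its midpoint. By the calculated bond orders, C3-H3 is half changed at 45% of the stretch of the path in which the bonds change, and N2-H3 is half changed at 47% of that stretch.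

Now walk on past the top toward the product end. Look again at the same two distances around H3, and at the energy that goes with them. The calculation finds that 94% into the stretch of the path in which the bonds change, the electronic energy at B3LYP-D3(BJ)/def2-SVP in the gas phase stands at 54.1 kcal/mol above the minimum at the reactant end of the path; N2-H3 is 1.03 Å long (bond order 0.83), C3-H3 is 1.85 Å long (0.06).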